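`CN(C)C(=O)[C@]1(C)C[C@@H:8]2[N:1]=[N:3][C@@:7]1(C)[N:6]=[N:4]2>>CN(C)C(=O)[C@]1(C)C[CH:8]=[N:1][N:3]=[C:7]1C.[N:4]#[N:6]`

`CC1(C)C[C@H:8]2[N:1]=[N:3][C@:7]1(C)[N:6]=[N:4]2>>CC1(C)C[CH:8]=[N:1][N:3]=[C:7]1C.[N:4]#[N:6]`

Taken from left to right as drawn, each of the two reactions is a retro-Diels-Alder loss of dinitrogen from the bridged adduct of an azine and an alkene or allene.

The dimethylcarbamoyl member and the methyl member share one core and one set of labels. The left-hand side of each is a single molecule with two bridgehead carbons joined by three bridges of two atoms each. C7 is a bridgehead with a methyl group and C8 a bridgehead with a hydrogen. One bridge is the double-bonded pair N1 and N3, running from C8 to C7; a second is the double-bonded pair N4 and N6, also running from C8 to C7; the third is a methylene group on C8 joined to an unlabelled ring carbon on C7. The right-hand side of each holds two molecules, dinitrogen and a six-membered ring. The dinitrogen is made of N4 and N6, and the ring contains C7, N3, N1 and C8 along with the third bridge. C7-N6 breaks and N4-C8 breaks. C7-N3 rises to a double bond, C8-N1 rises to a double bond, N6-N4 rises to a triple bond, and N1-N3 drops to a single bond.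

The one changed group stands on the unlabelled ring carbon bonded to C7, beside a methyl group that both members carry there. In the dimethylcarbamoyl member it is the dimethylcarbamoyl group, attached through its carbonyl carbon; in the methyl member it is a second methyl group. On both sides of each reaction it sits next to C7, and further off from C8, with the methylene group between its ring carbon and C8.

Which member has the lower, that is the more negative, reaction energy is said only for differences above 1.0 kcal/mol; the four numbers rest on the structures optimised in the gas phase; only the medium changes; the reaction energies stay electronic and at B3LYP-D3(BJ)/def2-SVP; either member's reaction energy is a difference between the separate, relaxed molecules of the two sides: right-hand side less left-hand side.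

The dimethylcarbamoyl member has a reaction energy of -37.3 kcal/mol in the gas phase, the methyl member one of -32.6 kcal/mol, so that the dimethylcarbamoyl member lies 4.7 kcal/mol lower.

In a conductor-like polarizable continuum model of toluene the dimethylcarbamoyl member shows a reaction energy of -36.8 kcal/mol, the methyl member one of -32.8 kcal/mol; the dimethylcarbamoyl member's reaction energy is the lower of the two, by 4.0 kcal/mol.

On paper, the methyl member's reaction forwards and the dimethylcarbamoyl member's backwards add up to an exchange, whose energy is the methyl member's reaction energy less the dimethylcarbamoyl member's.

As the medium changes, the dimethylcarbamoyl member's reaction energy shifts by +0.5 kcal/mol, the methyl member's by -0.2 kcal/mol; that takes the difference from +4.7 kcal/mol to +4.0 kcal/mol: a change of 0.7 kcal/mol.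

The count for this class covers 416 pairs built from 385 reactions: a reaction energy shifts by 1.3 kcal/mol in the median, a difference by 0.2 kcal/mol (sizes only); eight in ten differences change by 0.4 kcal/mol at most; for the 191 pairs that can be ranked in the gas phase, the ranking in the conductor-like model of toluene is the same in 179, reversed in none and too close to call in 12; the pairs counted for the class include this pair.

On a further pair from this class, no correction is applied: the difference in the gas phase is taken over in the conductor-like model of toluene, and eight times out of ten that misses by 0.4 kcal/mol or less; the ranking is kept in 179 of 191 ranked pairs; a difference changes by 0.2 kcal/mol in the median, a reaction energy on its own shifts by 1.3 kcal/mol: at least twice as much; the 0.4 kcal/mol reflects how the differences scatter, not how accurate the continuum model is.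

The rule, applied to this pair, misses by 0.7 kcal/mol, outside the 0.4 kcal/mol allowed; in the gas phase as in the conductor-like model of toluene, the lower reaction energy belongs to the dimethylcarbamoyl member.

How often such an estimate holds was counted on some computed cases of the class; for further cases it may hold less often.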